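`N#C[C:5]1=[C:2](C#N)[C@@:8]2(c3ccccn3)[CH:11]=[CH:3][C@@H:10]1[CH2:9][CH2:1]2`

Two bridgehead carbons, C8 and C10, anchor the reactant. C8 bears a pyridyl group and is joined to C2, which carries a cyano group. C10 bears a hydrogen and is joined to C5, which carries the second cyano group. C2 and C5 share one double bond, and C11 and C3 share another. The third link between the bridgeheads is the saturated two-carbon bridge of C1 and C9. The reaction as drawn is `N#C[C:5]1=[C:2](C#N)[C@@:8]2(c3ccccn3)[CH:11]=[CH:3][C@@H:10]1[CH2:9][CH2:1]2>>N#C[c:5]1[c:2](C#N)[c:8](-c2ccccn2)[cH:11][cH:3][cH:10]1.[CH2:9]=[CH2:1]`. The step drawn here, read from left to right, is a retro-Diels-Alder loss of an alkene from a bicyclooctadiene to an arene. Two bonds break, C8-C1 and C10-C9. C9-C1 rises to a double bond in the ethylene that leaves, and the remaining six-membered ring of C8, C2, C5, C10, C3 and C11 is drawn as a benzene ring bearing the pyridyl group and both cyano groups.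

From these structures one would expect the ring to gain its arene character as the bridge departs. The forecaster reasoned that both bridge bonds would lengthen in the same motion through one transition state, with no intermediate on the way. It thought that the pyridyl group on C8 should let C8-C1 loosen sooner than C10-C9. The forecaster argued that the drive toward the arene should keep the transition state from lying too far along, and that the breaking bonds would still need a long stretch; it expected a position roughly midway. The forecaster judged that the two cyano groups should help to lower the barrier, and it guessed a value for that barrier.

For the energies that now enter, the level is B3LYP-D3(BJ)/def2-SVP in the gas phase and the energies are given in electronic energy, unless something else is named; a barrier is counted from the minimum at the reactant end of the path. For the bonds, charges are IAO charges and bond orders are Wiberg bond orders in the IAO basis.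

How many stages does the path pass through? The blind forecast that the path would run in one stage holds: the path has a single stage. Where does the transition state lie? The transition state lies at 45% of the stretch of the path in which the bonds change. The blind forecast that the transition state would be central holds: judged by how far the bond changes have come at the transition state, 51% on average (under 40% early, over 60% late), the transition state is central; the per cent of the stretch says where it lies on the way, which is another measure.

How high is the climb? The calculation gives a barrier of 34.4 kcal/mol in electronic energy above the minimum at the reactant end of the path at ωB97M-V/def2-TZVP//B3LYP-D3(BJ)/def2-SVP in the gas phase. Along the path itself the figure is a barrier of 27.4 kcal/mol in electronic energy above the minimum at the reactant end of the path at B3LYP-D3(BJ)/def2-SVP in the gas phase. The blind forecast of 34.0 kcal/mol for the barrier in electronic energy above the minimum at the reactant end of the path at B3LYP-D3(BJ)/def2-SVP in the gas phase came out 6.6 kcal/mol too high.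

On the bridge bonds C8-C1 and C10-C9, the calculation finds that at 49% of the stretch of the path in which the bonds change the electronic energy at B3LYP-D3(BJ)/def2-SVP in the gas phase is 27.1 kcal/mol above the minimum at the reactant end of the path, with C8-C1 at 2.22 Å (bond order 0.36), C10-C9 at 2.08 Å (0.43). In what sequence do these two bonds change? The blind forecast that C8-C1 would change before C10-C9 along the path has the numbers leaning for it: they put C8-C1 ahead, though not by enough on every measure for a firm call.

For C8-C1 and C10-C9 the path then holds a second point: at 98% of the stretch of the path in which the bonds change the electronic energy at B3LYP-D3(BJ)/def2-SVP in the gas phase is 8.4 kcal/mol above the minimum at the reactant end of the path, with C8-C1 at 2.64 Å (bond order 0.05), C10-C9 at 2.61 Å (0.05). At 98% of that stretch the path is not yet at its end: the energy there lies 12.9 kcal/mol above the minimum at the product end of the path. The step has a reaction energy of -4.5 kcal/mol in electronic energy between the minima at the two ends of the path at B3LYP-D3(BJ)/def2-SVP in the gas phase.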